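I take the step as drawn: `c1cc(Oc2ccc(C(F)(F)F)cc2)ccc1NC(c1sc2c([c:8]1[O-:3])n[nH]c2)=O.C[CH2:9][Br:2]>>C(Nc1ccc(Oc2ccc(C(F)(F)F)cc2)cc1)(c1[c:8]([O:3][CH2:9]C)c2c(s1)c[nH]n2)=O.[Br-:2]`. I look at the reacting atoms one by one. O3 sits on C8 and carries the formal negative charge. C8 belongs to a ring. That ring has five atoms, one of them sulfur, and it shares an edge with a second ring of five atoms that holds two nitrogens. The ring carbon next to C8 bears the amide group. C9 is a methylene carbon, and it bears a methyl group and Br2. The drawing shows an SN2 attack on an alkyl halide by an aryloxide. O3-C9 forms. C9-Br2 breaks. On the product side, Br2 stands alone as bromide.

Now I need distances. How long is the bond that has to go? In the bromoethane, the calculation returns C9-Br2 at 1.98 Å in the path's first minimum. What do the two bonds look like at the saddle point? The optimised structure has lengths of 1.98 Å for O3-C9 and 2.54 Å for C9-Br2 in the transition structure. And the new bond on the product side? I find O3-C9 at 1.47 Å at the end of the path.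

Lengths alone leave me wanting bond orders. I note that GFN2-xTB supplied charges and Wiberg bond orders. At the saddle point I read O3-C9 with a bond order of 0.35 at the saddle point, beside C9-Br2 with a bond order of 0.47. What about the bond that joins the oxygen to its ring? I read C8-O3 with a bond order of 1.30.

Which partner gives electrons? The substrate has given up charge at the transition state, and the bromoethane has taken up charge at the saddle point.

One question is open: how high is this step? The source of both energies and geometries is a neural network potential, OrbMol v2. Here barriers start from the partners' complex, in gas-phase electronic energy, where nothing else is named. The calculation gives this step a barrier that comes to 20.6 kcal/mol. The path was traced from one initial conformer. The potential was fitted to ωB97M-V in def2-TZVPD.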